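`CO[C:1](=[S:5])[O:2][c:8]1ccc(-c2cc(F)cc(F)c2)cc1>>CO[C:1]([S:5][c:8]1ccc(-c2cc(F)cc(F)c2)cc1)=[O:2]`

`CO[C:1](=[S:5])[O:2][c:8]1ccccc1>>CO[C:1]([S:5][c:8]1ccccc1)=[O:2]`

Taken from left to right as drawn, each of the two reactions is a 1,3 shift of an aryl group from oxygen to sulfur in O-aryl thiono compounds.

Both members share the same four reacting atoms: the central carbon C1, which carries a methoxy group, the oxygen O2, the sulfur S5 and the ring carbon C8. On the left-hand side of the 3,5-difluorophenyl member and of the hydrogen member, C1 has a double bond to S5 and a single bond to O2, and O2 is bonded to C8. On the right-hand side of each, C1 has a double bond to O2 and a single bond to S5, and S5 is bonded to C8. The right-hand side thus has the new bond C8-S5, and C8-O2 is lost. O2-C1 rises to a double bond, and C1-S5 drops to a single bond. The two members differ in one group, on the ring carbon para to C8: the 3,5-difluorophenyl member has a 3,5-difluorophenyl group there, and the hydrogen member has a hydrogen atom. This position is off the reacting atoms and off their neighbours, with two ring atoms between it and C8 on either way round the ring. On the left-hand side the ring holding the group is attached through O2, and on the right-hand side through S5.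

A difference of 1.0 kcal/mol or less is too close to call; above that, the lower reaction energy is the more negative or less positive one; the four reaction energies are computed at B3LYP-D3(BJ)/def2-SVP for the gas phase; neither kind of energy has structures of its own: structures and harmonic frequencies are those of B3LYP-D3(BJ)/def2-SVP; a reaction energy is, for both members, the difference between the reactant and the product, each at its lowest located minimum, left-hand side subtracted from right-hand side; a molecule's zero-point-corrected energy takes in, beside the electronic energy, the energy that its harmonic vibrations keep at absolute zero. In electronic energy, -15.6 kcal/mol is computed as the reaction energy of the 3,5-difluorophenyl member, -12.8 kcal/mol as that of the hydrogen member; the 3,5-difluorophenyl member's reaction energy is the lower of the two, by 2.8 kcal/mol. For the reaction energy in the zero-point-corrected energy the calculation returns -16.1 kcal/mol for the 3,5-difluorophenyl member and -13.4 kcal/mol for the hydrogen member; the two differ by 2.7 kcal/mol, with the 3,5-difluorophenyl member the lower. The difference, the hydrogen member's reaction energy less the 3,5-difluorophenyl member's, is what a formal exchange would cost or give: the hydrogen member's reaction forwards together with the 3,5-difluorophenyl member's backwards. On going from electronic energy to the zero-point-corrected energy the reaction energy of the 3,5-difluorophenyl member shifts by -0.5 kcal/mol, the one of the hydrogen member by -0.6 kcal/mol; that takes the difference from +2.8 kcal/mol to +2.7 kcal/mol: a change of 0.1 kcal/mol. From 145 reactions of this class 160 pairs were formed and counted: signs aside, the median is 0.6 kcal/mol for a reaction energy's shift and 0.1 kcal/mol for a difference's change, and 0.1 kcal/mol bounds the change in eight pairs out of ten; a lower member can be named in electronic energy in 60 pairs: in the zero-point-corrected energy the same member is lower in 57, the other in none, and the call is too close in 3; this pair was itself counted for the class. For one more pair from the class, no correction is applied: the difference in electronic energy is taken over in the zero-point-corrected energy, and eight times out of ten that misses by 0.1 kcal/mol or less; in 57 of the 60 ranked pairs the lower member stays the same; a difference changes by 0.1 kcal/mol in the median, a reaction energy on its own shifts by 0.6 kcal/mol: at least twice as much; what is measured is the change of the kind of energy, not the error of the harmonic treatment. Held against that rule, this pair's difference changes by 0.1 kcal/mol, within the rule's 0.1 kcal/mol; the ranking is the same both times: the 3,5-difluorophenyl member lies lower in electronic energy and in the zero-point-corrected energy.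

How often such an estimate holds was counted on some computed cases of the class; for further cases it may hold less often.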